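Start with the groups you can read off the drawing, here in the labelled reaction: `C[C:1]#[N+:2][CH2-:8].C/[CH:6]=[CH:5]\CC#N>>C[C:1]1=[N:2][CH2:8][C@@H:5](CC#N)[C@H:6]1C`. As drawn, from left to right, this step is a 1,3-dipolar cycloaddition of a nitrile ylide to an alkene. What sits on the reacting atoms of the ylide? C1 carries a methyl group and is triply bonded to N2, which bears the formal positive charge, and N2 is joined to C8, a methylene end with the formal negative charge. And on the alkene? C6 carries a methyl group and one hydrogen, while C5 carries one hydrogen and a methylene linked to a cyano group; you see these two groups drawn cis across the double bond. Which bonds are new? Two bonds form: C1-C6 joins the two carbons that bear methyl groups, and C8-C5 joins the methylene end to the carbon with the cyano-bearing chain. C6-C5 drops to a single bond. What do you get? A ring of five atoms, in which C1 and N2 are joined by a double bond, and a product with no formal charges. C5 and C6 are stereocentres, each drawn with a defined configuration. The zero of every barrier is the separated molecules; the structures are the gas-phase ones throughout, and a solvent model is laid on them in single-point calculations; the barriers told here are electronic energies, all at B3LYP-D3(BJ)/def2-SVP. For this step the calculation gives a barrier of 2.0 kcal/mol in the gas phase and of 3.6 kcal/mol in a conductor-like polarizable continuum model of toluene: a change of +1.6 kcal/mol. With 166 steps of this class counted, the same change of medium shifts the barrier by +1.0 kcal/mol in the median, and by +0.5 kcal/mol to +1.5 kcal/mol in eight of ten; this step belongs to those counted and lies above that span. Should a further step of the class come up, the barrier in the gas phase plus 1.0 kcal/mol serves as the estimate of the one in the conductor-like model of toluene; that estimate has a margin of 0.5 kcal/mol (so far does the span reach from its median); such a margin leaves the continuum model's own error aside. This step's barrier by the rule is 2.0 kcal/mol plus 1.0 kcal/mol, which is 3.0 kcal/mol; in the conductor-like model of toluene the calculation finds 3.6 kcal/mol; the gap, 0.6 kcal/mol, lies outside the margin; the barrier in the gas phase, left as it is, lies 1.6 kcal/mol from the value computed in the conductor-like model of toluene.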